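`Fc1cc(F)cc([CH2:1][OH:8])c1.C1CC1[N:6]=[CH2:5]>>Fc1cc(F)cc([CH:1]=[O:8])c1.C1CC1[NH:6][CH3:5]`

`C1COC([CH2:1][OH:8])O1.C1CC1[N:6]=[CH2:5]>>C1COC([CH:1]=[O:8])O1.C1CC1[NH:6][CH3:5]`

The two reactions drawn here belong to one class: read from left to right, each is an uncatalysed transfer of two hydrogens from an alcohol to an imine.

One group is swapped between these two reactions, and it is the group on C1. The 3,5-difluorophenyl member has a benzene ring there, with fluorine on the two ring carbons two positions away from the carbon that holds C1. The 1,3-dioxolan-2-yl member has a saturated five-membered ring of three carbons and two oxygens there, and C1 is attached to the ring carbon that stands between the two oxygens. In both members the alcohol is a primary one: C1 carries two hydrogens, one of them H1, and the oxygen O8, whose own hydrogen is H8. The partner is the same imine in each case, with a cyclopropyl ring on N6 and a bare methylene end at C5.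

Two bonds break, H1-C1 and O8-H8, and two form, H1-C5 and H8-N6. C1-O8 rises to a double bond, and C5-N6 drops to a single bond. The changed group is bonded directly to C1, a reacting atom, and it takes no part in the bond changes itself. The alcohol ends up as an aldehyde that keeps its group on C1. The imine ends up as a secondary amine, the same one for both members, with the cyclopropyl ring, H8 and a methyl group at C5 all on N6.

The zero of both barriers is the separated molecules; no lower barrier is named where the two lie within 1.0 kcal/mol; electronic energy and the level B3LYP-D3(BJ)/def2-SVP apply to every barrier here; the geometries come from the gas phase for both media.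

In the gas phase the barrier is 17.1 kcal/mol for the 3,5-difluorophenyl member and 18.8 kcal/mol for the 1,3-dioxolan-2-yl member; the gap is 1.7 kcal/mol, and the lower barrier is the 3,5-difluorophenyl member's.

For the 3,5-difluorophenyl member the barrier in a conductor-like polarizable continuum model of toluene is 17.9 kcal/mol, for the 1,3-dioxolan-2-yl member it is 19.7 kcal/mol; the 3,5-difluorophenyl member's is the lower by 1.8 kcal/mol.

With the change of medium the 3,5-difluorophenyl member's barrier moves by +0.8 kcal/mol and the 1,3-dioxolan-2-yl member's by +0.9 kcal/mol; taken as the 1,3-dioxolan-2-yl member's barrier less the 3,5-difluorophenyl member's, the gap is +1.7 kcal/mol in the gas phase and +1.8 kcal/mol in the conductor-like model of toluene, a move of 0.1 kcal/mol.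

Across 192 counted pairs of 189 reactions in this class, by size, the median move is 0.8 kcal/mol for a barrier and 0.2 kcal/mol for a gap, and eight gaps of ten move by 0.4 kcal/mol or less; where the gap is called in the gas phase, in 103 pairs, the order holds in the conductor-like model of toluene in 88, turns in none and is too close to call in 15; this pair is one of those counted.

When a further pair of the class is taken up, take the gap in the gas phase as the estimate of the gap in the conductor-like model of toluene, usually to within 0.4 kcal/mol; against a gap's 0.2 kcal/mol, a barrier's own median move is 0.8 kcal/mol: twice as much or more; how true the continuum model is lies outside these numbers.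

This pair's own move of the gap, 0.1 kcal/mol, lies within the 0.4 kcal/mol that covers eight cases of ten; and the order stands: the lower barrier is the 3,5-difluorophenyl member's in the gas phase and in the conductor-like model of toluene.

How often such an estimate holds was counted on some computed cases of the class; for further cases it may hold less often.

On the same geometries the more reliable ωB97M-V/def2-TZVP gives gas-phase barriers of 27.6 kcal/mol for the 3,5-difluorophenyl member and 29.7 kcal/mol for the 1,3-dioxolan-2-yl member.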